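How high is the barrier to this ring closure? I begin with the drawing: `n1[nH]nnc1C(=O)N(C[CH:2]=[CH2:5])c1[c:8]c(OC)cc(C(=O)C)c1O>>[nH]1nnc(C(=O)N2c3[c:8]([CH2:5][CH:2]C2)c(cc(c3O)C(C)=O)OC)n1`.

As drawn, the step is a closure of a six-membered ring by an aryl radical at an allyl group.

C8 is the aryl carbon with the unpaired electron. One neighbour of C8 bears the methoxy group. The other neighbour bears the amide nitrogen. That nitrogen carries the allyl group. C5 is the terminal methylene carbon of that group, and C2 is the alkene carbon bonded to it. The amide carbonyl carbon on the same nitrogen is attached to a ring of one carbon and four nitrogens.

Now the bonds. C5-C8 forms. C5-C2 falls to a single bond. Nothing breaks as drawn. In the product, the unpaired electron stands on C2.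

I have two questions to settle. How long is C5-C2 at the saddle, beside the two drawn structures? How far apart are C5 and C8 there?

I take the alkene bond now. The reactant shows C5-C2 at 1.32 Å in the path's first minimum, beside C5-C2 of length 1.34 Å at the saddle point. The product shows a C5-C2 separation of 1.49 Å at the product end of the path.

Next, the new bond. Here I read C5-C8 at 2.35 Å at the saddle point, then C5-C8 at 1.51 Å at the end of the path.

The geometry is settled, and I turn to the energy. One convention covers it: the measure is gas-phase electronic energy, from the starting minimum. Both geometries and energies stem from the neural network potential OrbMol v2.

This ring closure has a 2.4 kcal/mol barrier. One initial conformer lies behind the barrier.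

Where does the step finish? The calculation returns a reaction energy that comes to -42.0 kcal/mol between the two end minima. The potential imitates ωB97M-V in def2-TZVPD.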